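A: A benzene ring and an oxadiazole ring, joined through a chain of atoms: `c1(ccc(cc1)[C@H]([C:2]([NH:5][c:4]1[n:3]nco1)=[O:1])C)OS(=O)(=O)C(F)(F)F`

B: Walk me along that chain.

A: Opposite the chain, the benzene ring carries an oxygen bonded to a sulfonyl group, which ends in a trifluoromethyl group. The chain starts at a carbon holding a methyl group and a hydrogen. That carbon is bonded to carbonyl carbon C2, with O1 on it. C2 is bonded to N5, and N5 carries H5 and C4. C4 belongs to the oxadiazole, beside ring nitrogen N3.

B: And what moves?

A: The motion is a rotation around the carbon-nitrogen bond of an N-aryl amide.

B: Where do the numbers come from?

A: The neural network potential OrbMol v2 produced both geometries and energies.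

B: Which group faces O1, and does that change?

A: At the start H5 stands on the side of O1, and at the end C4 does. At the transition state H5 and C4 straddle the carbonyl plane and lean toward O1. The dihedral angle O1-C2-N5-H5 moves from about 5° through 76° at the transition state to about -170°. At the start the torsion O1-C2-N5-C4 is about 180°, at the saddle point -60°, at the end about -5°.

B: Does N5 stay planar along the way?

A: The angle sum at N5 is 360° at the start, about 345° in the transition state and 358° at the end.

B: What happens to the bonds at C2?

A: C2-N5 stands at 1.46 Å in the transition state, against 1.40 Å at the start and 1.39 Å at the end. At the transition state C2-O1 measures 1.19 Å; it is 1.21 Å at the start and 1.21 Å at the end.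

B: Does the oxadiazole stay still?

A: N5-C4 turns as well on the way. At the saddle point the tilt about N5-C4, counted from flat, comes to about 35°; it is about 20° at the start and about 35° at the end.

B: What stands behind the calculated values?

A: The potential was trained to match ωB97M-V with def2-TZVPD.

B: Then what does the passage cost?

A: The measure is gas-phase electronic energy, from the starting minimum, if nothing else is said. The path crosses a saddle point 14.6 kcal/mol above the start in electronic energy, and the molecule meets a free energy barrier of 14.0 kcal/mol at 298 K (low modes treated after Grimme). The barrier comes from a single starting conformer.

B: Where does it finish?

A: The step ends 3.2 kcal/mol above its start in electronic energy. In free energy at 298 K the end lies at 2.6 kcal/mol against the start.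

B: What does the return cost?

A: It costs 11.4 kcal/mol in electronic energy for the reverse step.

B: And a path with inversion at N5?

A: Just one of the two paths over the top was followed.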